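In `CC(C)O[CH2:3][C:5](=O)[CH:4]=[N+:8]=[N-:6]>>CC(C)O[CH2:3][CH:4]=[C:5]=O.[N:8]#[N:6]`, an isopropoxy group sits on the methylene carbon C3, C3 is joined to the carbonyl carbon C5, and C5 is joined to C4, the carbon end of a diazo group. The step drawn here, read from left to right, is a Wolff rearrangement. The reactant `CC(C)O[CH2:3][C:5](=O)[CH:4]=[N+:8]=[N-:6]` is an open-chain diazo ketone, and its diazo unit is drawn with a formal positive charge on N8 and a formal negative charge on the terminal N6. The product side holds two molecules, and neither carries a formal charge. One of them, `CC(C)O[CH2:3][CH:4]=[C:5]=O`, is a ketene whose central carbon is C5. The other, `[N:8]#[N:6]`, is dinitrogen, made up of N8 and N6. The new bond on the product side is C3-C4, which joins the methylene carbon to the former diazo carbon. Two bonds are gone. C3-C5 breaks, which parts the methylene carbon from the carbonyl carbon, and C4-N8 breaks, which parts the two nitrogen atoms from the carbon skeleton. C5-C4, drawn single in the reactant, rises to a double bond. N8-N6 is drawn double in the reactant and triple in the dinitrogen. Throughout this class one molecule becomes two; both reaction energies are differences between the separate, relaxed molecules of the two sides, product side less reactant side; everything here is at B3LYP-D3(BJ)/def2-SVP in the gas phase, the geometries and harmonic frequencies too. This step's reaction energy: -22.0 kcal/mol in electronic energy, -24.8 kcal/mol with zero-point energy; the correction is -2.8 kcal/mol. The correction is a change in zero-point energy, the energy that every vibration keeps even at absolute zero: one molecule ends as two, so some vibrations have turned into free motion, and the product side holds less zero-point energy. Whatever the class, over 8,144 computed steps in which one molecule becomes two, the largest with 24 non-hydrogen atoms, -3.8 kcal/mol is the median correction, and from -5.0 kcal/mol to -2.4 kcal/mol lie four in five; for any such step of a class not counted here: take 3.8 kcal/mol off its electronic reaction energy; margin 1.4 kcal/mol. In this one class 110 steps are counted: median correction -2.9 kcal/mol, four fifths of them between -3.0 kcal/mol and -2.7 kcal/mol; the step told here stands inside that range. The finer rule puts the reaction energy with zero-point energy of a further step of the class at its electronic reaction energy less 2.9 kcal/mol, margin 0.2 kcal/mol, as far as that range reaches from the median; both margins are on the correction between the two kinds of energy, neither on the level's own error. The coarser rule, worked on this step, gives -25.8 kcal/mol where the calculation has -24.8 kcal/mol: 1.0 kcal/mol apart, inside the coarser rule's margin of 1.4 kcal/mol. With the class known, -22.0 kcal/mol less 2.9 kcal/mol comes to -24.9 kcal/mol, which leaves 0.1 kcal/mol to the computed -24.8 kcal/mol, inside the class's margin of 0.2 kcal/mol; here the class's rule comes nearer. With the geometries unchanged, a better level, ωB97M-V/def2-TZVP, gives this step an electronic reaction energy of -33.7 kcal/mol.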